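The reactant `O=[C:6]1[CH2:1][C@@:8](c2cccc(Cl)c2)(C(F)(F)F)[O:5]1` is built on a four-membered ring of C6, C1, C8 and O5. C8 bears a trifluoromethyl group and a meta-chlorophenyl group; with C1 and O5 as its ring neighbours, it holds four different substituents and no hydrogen, and the drawing fixes its configuration. Next to it, C1 is a methylene carbon with two hydrogens and no other substituent. C6 is a carbonyl carbon, bonded to C1 and to the ring oxygen O5 and bearing an exocyclic oxygen. O5 links C6 to C8. The chlorine stands on the aromatic ring, meta to the carbon that is bonded to C8. The whole step is drawn as `O=[C:6]1[CH2:1][C@@:8](c2cccc(Cl)c2)(C(F)(F)F)[O:5]1>>O=[C:6]=[O:5].FC(F)(F)[C:8](c1cccc(Cl)c1)=[CH2:1]`. As drawn, from left to right, this step is a loss of carbon dioxide from a beta-lactone ([2+2] cycloreversion to an alkene). One reactant gives two products, and every atom of the reactant appears in one of them. Two ring bonds break, C1-C6 and C8-O5, and these two share no atom. The other two ring bonds, C1-C8 and O5-C6, each rise to a double bond. The four-membered ring is gone on the product side. In `O=[C:6]=[O:5]`, C6 now bears two doubly bonded oxygens, O5 and the former carbonyl oxygen. In the alkene `[CH2:1]=[C:8](c1cccc(Cl)c1)C(F)(F)F`, C1 is a methylene end, while C8 bears the trifluoromethyl and meta-chlorophenyl groups and is no longer a stereocentre. The geometries come from B3LYP-D3(BJ)/def2-SVP; the barriers, electronic energies in the gas phase, count from the reactant at its lowest located minimum. The barrier of this step: 39.5 kcal/mol at B3LYP/def2-SVP; 38.5 kcal/mol at B3LYP-D3(BJ)/def2-SVP; the move, -1.0 kcal/mol. For that change the class's median is -0.8 kcal/mol over 166 steps computed alike; eight of ten lie between -1.3 kcal/mol and -0.5 kcal/mol; this step lies inside that span. For a next step of this class computed alike: add the class's median to the barrier at B3LYP/def2-SVP and allow for 0.5 kcal/mol: so near the sum came to the barrier at B3LYP-D3(BJ)/def2-SVP in eight of ten or more of these steps. Tried on this step: 38.7 kcal/mol expected, 38.5 kcal/mol found at B3LYP-D3(BJ)/def2-SVP: off by 0.2 kcal/mol, inside the allowance. B3LYP-D3(BJ)/def2-SVP puts this step's barrier too low: on the same geometries ωB97M-V/def2-TZVP gives 46.5 kcal/mol.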